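Look first at the groups around the reacting atoms in `C[C:10](=[O:8])[C:7](C(F)F)=[C:5]=[O:6].C[C:9]#[CH:4]>>C[c:10]1[o:8][c:9](C)[cH:4][c:5](=[O:6])[c:7]1C(F)F`. On the left, C7 carries a difluoromethyl group and stands between the ketene carbon C5 and the acetyl carbon C10. C5 holds the oxygen O6, while C10 holds the oxygen O8 and a methyl group. In the alkyne, C9 bears a methyl group and C4 bears a hydrogen. Which bonds must appear? O8-C9 and C5-C4 are the two new bonds. The product, `Cc1cc(=O)c(C(F)F)c(C)o1`, is a six-membered ring.

As drawn, from left to right, this step is a [4+2] cycloaddition of an alpha-oxoketene with an alkyne to a 4H-pyran-4-one.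

How high should the barrier be? The forecaster reasoned that the difluoromethyl group on C7 would lower the acceptor orbital of the four-atom unit. It also expected the methyl group on the alkyne to raise the donor orbital. The forecaster judged alkynes to be sluggish partners compared with alkenes. It expected the ketene to have to bend out of linearity. And the energy of the whole step? The forecaster reasoned that two pi bonds would be traded for two sigma bonds. It expected the ketene carbon to become an ordinary ketone carbonyl.

Now you need a convention. Unless something else is named, an energy here is an electronic energy at ωB97M-V/def2-TZVP on geometries from B3LYP-D3(BJ)/def2-SVP in the gas phase, and a barrier is counted from the separated molecules. The calculation arrives at a barrier in electronic energy above the separated molecules at ωB97M-V/def2-TZVP//B3LYP-D3(BJ)/def2-SVP in the gas phase that comes to 18.1 kcal/mol. The blind forecast of 22.0 kcal/mol for the barrier in electronic energy above the separated molecules at ωB97M-V/def2-TZVP//B3LYP-D3(BJ)/def2-SVP in the gas phase was 3.9 kcal/mol too high.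

Is that the only number you could quote for this saddle point? One step on, you meet a barrier in electronic energy with zero-point energy above the separated molecules at ωB97M-V/def2-TZVP//B3LYP-D3(BJ)/def2-SVP in the gas phase that comes to 19.1 kcal/mol. Enthalpy comes next, with a barrier in enthalpy above the separated molecules at ωB97M-V/def2-TZVP//B3LYP-D3(BJ)/def2-SVP in the gas phase that comes to 18.3 kcal/mol. Then you reach a barrier in free energy (harmonic, 1 atm) above the separated molecules at ωB97M-V/def2-TZVP//B3LYP-D3(BJ)/def2-SVP in the gas phase that comes to 32.9 kcal/mol. Change the treatment of the low modes and you get a barrier in free energy (low modes after Grimme, 1 atm) above the separated molecules at ωB97M-V/def2-TZVP//B3LYP-D3(BJ)/def2-SVP in the gas phase that comes to 32.0 kcal/mol.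

The standard state says at what pressure or concentration each species is taken to stand when its free energy is counted. Switch it and you find a barrier in free energy (harmonic, 1 M) above the separated molecules at ωB97M-V/def2-TZVP//B3LYP-D3(BJ)/def2-SVP in the gas phase that comes to 31.0 kcal/mol. Switch the low modes as well and you find a barrier in free energy (low modes after Grimme, 1 M) above the separated molecules at ωB97M-V/def2-TZVP//B3LYP-D3(BJ)/def2-SVP in the gas phase that comes to 30.1 kcal/mol.

Now keep the geometries and change the method. With the saddle point and the minima on both sides kept as optimised at B3LYP-D3(BJ)/def2-SVP, the barrier in electronic energy above the separated molecules in the gas phase comes to 11.5 kcal/mol at B3LYP-D3(BJ)/def2-SVP, 15.5 kcal/mol at B3LYP-D3(BJ)/def2-TZVP, 14.0 kcal/mol at PBE0-D3(BJ)/def2-TZVP, 18.0 kcal/mol at ωB97X-D/6-311+G(d,p) and 18.1 kcal/mol at ωB97M-V/def2-TZVP. Going from B3LYP-D3(BJ)/def2-SVP to B3LYP-D3(BJ)/def2-TZVP//B3LYP-D3(BJ)/def2-SVP, in electronic energy in the gas phase, raises the barrier, counted from the separated molecules, by 4.0 kcal/mol. Next, going from B3LYP-D3(BJ)/def2-SVP to PBE0-D3(BJ)/def2-TZVP//B3LYP-D3(BJ)/def2-SVP, in electronic energy in the gas phase, raises the barrier, counted from the separated molecules, by 2.5 kcal/mol. Then, going from B3LYP-D3(BJ)/def2-SVP to ωB97X-D/6-311+G(d,p)//B3LYP-D3(BJ)/def2-SVP, in electronic energy in the gas phase, raises the barrier, counted from the separated molecules, by 6.5 kcal/mol.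

What about the surroundings? Going from the gas phase to a conductor-like polarizable continuum model of acetonitrile at B3LYP-D3(BJ)/def2-SVP, in electronic energy, raises the barrier, counted from the separated molecules, by 2.1 kcal/mol. Next, going from the gas phase to the SMD (solvation model based on density) continuum model of acetonitrile at B3LYP-D3(BJ)/def2-SVP, in electronic energy, raises the barrier, counted from the separated molecules, by 1.9 kcal/mol. Then, going from the gas phase to a conductor-like polarizable continuum model of toluene at B3LYP-D3(BJ)/def2-SVP, in electronic energy, raises the barrier, counted from the separated molecules, by 1.1 kcal/mol. Finally, going from the gas phase to the SMD (solvation model based on density) continuum model of toluene at B3LYP-D3(BJ)/def2-SVP, in electronic energy, moves the barrier, counted from the separated molecules, by 0.9 kcal/mol, which counts as about the same.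

Where does the step lead? The calculation reaches a reaction energy in electronic energy between the separate, relaxed molecules of the two sides at ωB97M-V/def2-TZVP//B3LYP-D3(BJ)/def2-SVP in the gas phase that comes to -60.9 kcal/mol. The blind forecast of -58.0 kcal/mol for the reaction energy in electronic energy between the separate, relaxed molecules of the two sides at ωB97M-V/def2-TZVP//B3LYP-D3(BJ)/def2-SVP in the gas phase was 2.9 kcal/mol too high. The path itself shows a reaction energy in electronic energy between the minima at the two ends of the path at ωB97M-V/def2-TZVP//B3LYP-D3(BJ)/def2-SVP in the gas phase that comes to -56.6 kcal/mol. Its ends also carry a reaction energy in electronic energy between the minima at the two ends of the path at B3LYP-D3(BJ)/def2-SVP in the gas phase that comes to -60.9 kcal/mol.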